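The step is drawn as `c1ccc(-c2cn([C@@H]3CCC[C:4]3=[O:1])nn2)cc1.[IrH+:7]<-1<-2<-3<-4<-5([O:2]CC[NH:5]5C)<-[c-]5(C)[c]1(C)[c]2(C)[c]3(C)[c]54C>>c1ccc(-c2cn([C@@H]3CCC[C@H:4]3[OH:1])nn2)cc1.[Ir+:7]1<-2<-3<-4<-5([O:2]CC[N:5]1C)<-[c]1([c]5([c]2(C)[c-]3([c]14C)C)C)C`. At one end stands a phenyl ring, bonded to a triazole ring, and a ring nitrogen of that triazole carries a five-membered carbon ring. In this ring C4 bears O1 as a ketone, on the carbon next to the one holding the triazole. The second partner begins at N5, which holds H5 and a methyl group, and a chain of two carbons leads from N5 to O2. Both N5 and O2 sit on Ir7, closing a five-membered ring, and H7 sits on the metal as well. In the starting complex Ir7 carries pentamethylcyclopentadienyl and an amino alkoxide. The charges drawn on the metal and on its ring cancel, and the complex is neutral. The step is the reduction of a carbonyl group by an iridium hydride and the amine bound beside it. As the drawing has it, C4-H7 and O1-H5 form while Ir7-H7 and N5-H5 break. The origin of the coordinates and energies is a neural network potential, OrbMol v2. The two molecules lie together as one complex at the start and at the end.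

The forecaster was given the structures, the type of step, the method and a remark on the start, and no number. The forecaster read iridium as saturated, and took the methylated ring and the anionic O2 to push electron density onto the metal and make H7 strongly hydridic. It judged H5 acidified by coordination of N5 and able to hydrogen bond to O1 in the starting minimum, which preorganised a six-membered arrangement and removed much of the cost of bringing the partners together. The triazole on the carbon next to C4 was taken to withdraw electrons and make C4 more electrophilic, while the bulk of that substituent and of the methylated ring added only some strain, and the barrier, counted from the hydrogen-bonded complex, was therefore placed low. Hydride transfer was thought to lead, with the proton following late in one concerted but asynchronous passage, which left H7 only moderately moved from iridium and the forming C4-H7 bond still long at the saddle point. The product was pictured as an amido species stabilised by donation from the nitrogen lone pair and by the neighbouring alkoxide, with the new alcohol hydrogen bonded to N5 or O2. Forming the alcohol was weighed as gaining about what losing the metal hydride and the amine proton cost, and the reaction was placed slightly downhill.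

OrbMol v2 approximates ωB97M-V/def2-TZVPD, and a small network trained at this level on similar steps corrected the electronic energies. Zero-point energy is not part of the electronic energies, and a hydrogen moves in this step. Values are gas-phase electronic energy, counted from the starting minimum. The step passes through a saddle point 13.8 kcal/mol above the start. Only one starting conformer and arrangement of the partners was followed. For the barrier the forecast came to 8.0 kcal/mol, 5.8 kcal/mol too low. The end lies 2.4 kcal/mol below the start, and for the end minus the start the forecast stood at -1.0 kcal/mol, 1.4 kcal/mol too high. The end minimum faces a return barrier of 16.2 kcal/mol.

The path of the hydride comes first. Before the step Ir7-H7 is 1.59 Å, at the transition state 1.81 Å, and the guess of 1.72 Å for Ir7-H7 at the saddle proved 0.09 Å too short. C4-H7 is 1.33 Å at the transition state and 1.09 Å after the step, and the guess for C4-H7 at the saddle point, 1.55 Å, lay 0.22 Å too long. Before the step N5-H5 is 1.02 Å, at the transition state 1.06 Å. O1-H5 is 0.98 Å after the step. The saddle-point length of O1-H5 is left out, as the method fixes it less well. The carbonyl unit and the five-membered ring on the metal complete the picture. At the saddle point O1-C4 measures 1.28 Å; it is 1.21 Å before the step and 1.41 Å after the step. Before the step Ir7-N5 is 2.16 Å, at the saddle point 2.13 Å, after the step 1.96 Å, and Ir7-O2 is 2.07 Å before the step, 2.04 Å in the transition state and 1.99 Å after the step. At the saddle point the angle Ir7-H7-C4 comes to 151°, and at the saddle point the angle N5-H5-O1 comes to 165°. The earlier and later steps of the cycle were not computed.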